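Note to self, worth rereading before the next transition state: start with what the forecaster could see. It had the structures, the bonds that change, the level and the medium. No energy, length or bond order from the calculation reached it, so everything in the first part of these notes comes from the drawing alone.

The reaction as drawn is `c1coc(/[CH:2]=[CH:1]/[CH:7]=[CH2:3])c1.O=C[C:8](Br)=[CH2:9]>>O=C[C@@:8]1(Br)[CH2:3][CH:7]=[CH:1][C@@H:2](c2ccco2)[CH2:9]1`. The step drawn here, read from left to right, is a Diels-Alder reaction. Partner A is `[CH2:3]=[CH:7]/[CH:1]=[CH:2]/c1ccco1`, which bears C1, C2, C3 and C7, and partner B is `[CH2:9]=[C:8](Br)C=O`, which bears C8 and C9.

Reading the drawing: the chain runs C2, C1, C7, C3, with the furan ring on C2 and a bare methylene end at C3. C8 carries the bromine and the formyl group, and C9 is a bare methylene end. Two bonds form, C3-C8 and C2-C9, and they close a six-membered ring. C7-C1 rises to a double bond, while C3-C7, C1-C2 and C8-C9 each drop to a single bond.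

Now the forecast. The forecaster reasoned that the furyl group on C2 would push density into the chain. It reasoned that the formyl group and the bromine would pull density out of the C8-C9 double bond. That match in polarity should lower the barrier. The forecaster judged the pairing of C2 with C9 and of C3 with C8 to be the less natural one, and that pairing should work against the approach. The forecaster guessed a barrier by weighing these two effects.

For the lengths, the forecaster reasoned that C9 would have the largest empty orbital and would be unencumbered, so C2-C9 should be the shorter bond. It thought C8 would have the smaller accepting coefficient, so C3-C8 should stay much longer. The forecaster concluded that the transition state should lie early because the shorter bond would still be far from its final length and the reaction would be strongly exothermic.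

Now the calculation, taking the height of the climb to begin with. The setting, unless another is named: electronic energy, ωB97M-V/def2-TZVP//B3LYP-D3(BJ)/def2-SVP, the gas phase, with a barrier measured from the separated molecules. One figure for the climb is a barrier of 11.1 kcal/mol above the separated molecules, in electronic energy at B3LYP-D3(BJ)/def2-SVP in the gas phase. The 20.1 kcal/mol of electronic energy to distort partner A, the 11.7 kcal/mol of electronic energy to distort partner B and the electronic interaction energy of -20.7 kcal/mol between them add up to the barrier of 11.1 kcal/mol in electronic energy above the separated molecules at B3LYP-D3(BJ)/def2-SVP in the gas phase. Comparing the two costs, the electronic distortion energy of partner B at B3LYP-D3(BJ)/def2-SVP in the gas phase, 11.7 kcal/mol, is smaller than that of partner A, 20.1 kcal/mol. The reference figure for the climb comes out as a barrier of 16.7 kcal/mol above the separated molecules, in electronic energy at ωB97M-V/def2-TZVP//B3LYP-D3(BJ)/def2-SVP in the gas phase. The blind forecast of 17.0 kcal/mol for the barrier in electronic energy above the separated molecules at ωB97M-V/def2-TZVP//B3LYP-D3(BJ)/def2-SVP in the gas phase lies 0.3 kcal/mol over the calculated value and counts as a hit.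

Next, the geometry of the saddle point. The optimised structure has C2-C9 at 2.11 Å at the transition state. The forecast of 2.15 Å for C2-C9 is 0.04 Å longer than the calculated value and counts as a hit. The other new bond stands at C3-C8 at 2.35 Å. The forecast of 2.55 Å for C3-C8 is 0.20 Å longer than the calculated value. For scale, the path ends with C3-C8 at 1.54 Å at the product end of the path and C2-C9 at 1.55 Å.

How far have the bonds come in electronic terms? The bond orders are of Wiberg's kind, in the IAO basis and the charges are IAO charges, at B3LYP-D3(BJ)/def2-SVP. The new bonds carry a bond order of 0.30 for C3-C8 at the transition state and a bond order of 0.44 for C2-C9. C3-C8 has covered 30% of the way to its product bond order, and C2-C9 has covered 45% of the way to its product bond order. Along the chain, the saddle point has a bond order of 1.43 for C7-C1, a bond order of 1.49 for C3-C7 and a bond order of 1.34 for C1-C2. The double bond of the other molecule stands at a bond order of 1.41 for C8-C9. The two forming bonds have made 37% of their change in bond order on average. The blind forecast that the transition state would be early holds: the transition state is early.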